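`c1csc([C:9]#[N+:2][O-:8])c1.c1coc([CH:6]=[CH2:3])n1`

C9 carries a thiophene ring, attached through the ring carbon next to sulfur, and it is triply bonded to N2. N2 has a formal positive charge and bears O8, which has a formal negative charge. In the other molecule, C6 carries an oxazole ring, attached through the carbon that lies between the oxygen and the nitrogen of that ring, and C6 is double-bonded to the methylene end C3. The reaction as drawn is `c1csc([C:9]#[N+:2][O-:8])c1.c1coc([CH:6]=[CH2:3])n1>>c1csc([C:9]2=[N:2][O:8][C@H:6](c3ncco3)[CH2:3]2)c1`.

Which bonds have to form? C9-C3 and O8-C6 are the new bonds. C3-C6 drops to a single bond, and C9-N2 drops to a double bond. The product holds a new five-membered ring of C9, N2, O8, C6 and C3, with the thiophene ring on C9 and the oxazole ring on C6.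

As drawn, from left to right, this step is a 1,3-dipolar cycloaddition of a nitrile oxide to an alkene.

Where does the geometry come from? The saddle point and the minima on both sides were optimised at B3LYP-D3(BJ)/def2-SVP, and each further level here is a single point on those geometries. At the saddle point the reacting atoms form a ring of five atoms.

How high is the barrier, and how far does the number shift from level to level? Unless something else is named, barriers are counted from the separated molecules and given in electronic energy, in the gas phase, at B3LYP-D3(BJ)/def2-SVP. At the level of the geometry itself, the calculation gives a barrier that comes to 6.7 kcal/mol above the separated molecules, in electronic energy at B3LYP-D3(BJ)/def2-SVP in the gas phase. For the step as a whole it gives a reaction energy that comes to -39.8 kcal/mol between the separate, relaxed molecules of the two sides, in electronic energy at B3LYP-D3(BJ)/def2-SVP in the gas phase.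

What happens to these numbers when the dispersion term is dropped and the basis set stays? On those geometries the calculation yields a barrier that comes to 13.5 kcal/mol above the separated molecules, in electronic energy at B3LYP/def2-SVP//B3LYP-D3(BJ)/def2-SVP in the gas phase. The two sides of the step are separated by a reaction energy that comes to -33.5 kcal/mol between the separate, relaxed molecules of the two sides, in electronic energy at B3LYP/def2-SVP//B3LYP-D3(BJ)/def2-SVP in the gas phase. At B3LYP-D3(BJ)/def2-SVP, in electronic energy, the D3(BJ) dispersion term lowers the barrier, counted from the separated molecules, by 6.8 kcal/mol.

And when the dispersion term stays and the basis set changes? Here the calculation arrives at a barrier that comes to 5.4 kcal/mol above the separated molecules, in electronic energy at B3LYP-D3(BJ)/6-31G(d)//B3LYP-D3(BJ)/def2-SVP in the gas phase. The step as a whole comes out with a reaction energy that comes to -43.9 kcal/mol between the separate, relaxed molecules of the two sides, in electronic energy at B3LYP-D3(BJ)/6-31G(d)//B3LYP-D3(BJ)/def2-SVP in the gas phase. With B3LYP-D3(BJ)/def2-SVP as the reference, B3LYP-D3(BJ)/6-31G(d)//B3LYP-D3(BJ)/def2-SVP gives a barrier, counted from the separated molecules, that is 1.3 kcal/mol lower, in electronic energy in the gas phase.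

Three levels remain, each with a functional and a basis set of its own. What does the first of them give? On those geometries the calculation shows a barrier that comes to 12.3 kcal/mol above the separated molecules, in electronic energy at M06-2X/6-311+G(d,p)//B3LYP-D3(BJ)/def2-SVP in the gas phase. For the whole step it shows a reaction energy that comes to -46.3 kcal/mol between the separate, relaxed molecules of the two sides, in electronic energy at M06-2X/6-311+G(d,p)//B3LYP-D3(BJ)/def2-SVP in the gas phase. With B3LYP-D3(BJ)/def2-SVP as the reference, M06-2X/6-311+G(d,p)//B3LYP-D3(BJ)/def2-SVP gives a barrier, counted from the separated molecules, that is 5.6 kcal/mol higher, in electronic energy in the gas phase.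

What does the second give? The calculation finds a barrier that comes to 11.4 kcal/mol above the separated molecules, in electronic energy at ωB97M-V/def2-TZVP//B3LYP-D3(BJ)/def2-SVP in the gas phase. Beside it stands a reaction energy that comes to -48.4 kcal/mol between the separate, relaxed molecules of the two sides, in electronic energy at ωB97M-V/def2-TZVP//B3LYP-D3(BJ)/def2-SVP in the gas phase. With B3LYP-D3(BJ)/def2-SVP as the reference, ωB97M-V/def2-TZVP//B3LYP-D3(BJ)/def2-SVP gives a barrier, counted from the separated molecules, that is 4.7 kcal/mol higher, in electronic energy in the gas phase.

And the third? On the same geometries there is a barrier that comes to 13.0 kcal/mol above the separated molecules, in electronic energy at ωB97X-D/def2-TZVP//B3LYP-D3(BJ)/def2-SVP in the gas phase. The step as a whole has a reaction energy that comes to -43.4 kcal/mol between the separate, relaxed molecules of the two sides, in electronic energy at ωB97X-D/def2-TZVP//B3LYP-D3(BJ)/def2-SVP in the gas phase. With B3LYP-D3(BJ)/def2-SVP as the reference, ωB97X-D/def2-TZVP//B3LYP-D3(BJ)/def2-SVP gives a barrier, counted from the separated molecules, that is 6.3 kcal/mol higher, in electronic energy in the gas phase.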